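Read off the drawing, the diene `C[C@:8](c1ccco1)([CH2:4][CH:7]=[CH2:6])[CH:3]=[CH2:9]` carries four different groups on one saturated carbon, C8: a methyl group, a furan ring joined through the ring carbon next to its oxygen, a vinyl group made up of C3 and C9, and an allyl group made up of C4, C7 and C6. C8 bears no hydrogen and is a stereocentre. C3, next to C8 on one side, bears one hydrogen and is double-bonded to the methylene end C9. C4, next to C8 on the other side, is a methylene carbon attached to C7, which bears one hydrogen and is double-bonded to the methylene end C6. The atoms C9, C3, C8, C4, C7 and C6 therefore make up a chain of six carbons with a double bond at each end, and the furan ring and the methyl group are attached at C8, in the interior of this chain. In the reaction, C6-C9 forms between the two methylene ends and C4-C8 breaks. In the same step, C7-C4 rises to a double bond, C8-C3 rises to a double bond, C6-C7 drops to a single bond and C3-C9 drops to a single bond. At the transition state the reacting atoms form a ring of six atoms, in the shape of a chair. The product is the open-chain diene `C/[C:8](c1ccco1)=[CH:3]/[CH2:9][CH2:6][CH:7]=[CH2:4]`. The methyl group and the furan ring stay on C8, which is now a doubly bonded carbon. C3 keeps its hydrogen and is attached to C9. C9 and C6 are two adjacent methylene carbons, and C7 carries the terminal double bond to the new methylene end C4. The double bond at C8 is drawn with the furan ring and C9 on the same side.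

For this reaction's class there is a card, counted over 30 reactions that we computed ourselves; as drawn, each is a Cope rearrangement, and each has a path that joins its two ends; all of them are computed here along the path that passes through a chair-shaped saddle point and forms the new stereogenic double bond in the (Z) form, start from a 3,3-disubstituted 1,5-diene, and vary in the second group on the saturated carbon that bears a methyl group. Energies are electronic energies at ωB97M-V/def2-TZVP//B3LYP-D3(BJ)/def2-SVP in the gas phase; a barrier counts from the minimum at the reactant end of the path. The card's median barrier is 35.6 kcal/mol, and eight of ten of its barriers lie between 33.9 kcal/mol and 37.3 kcal/mol. Tried on its own members, each left out in turn, the median of the others misses the calculated barrier by 1.2 kcal/mol on the mean; 80% of these estimates lie within two kcal/mol. The card's estimate for this reaction, made without it, comes to 35.6 kcal/mol. Calculated, the barrier is 35.5 kcal/mol. That lies inside the span of the card's middle eight tenths. At 0.1 kcal/mol too high, the estimate's miss is smaller than the card's mean error of 1.2 kcal/mol. At the saddle point, for C6-C9 the card's middle eight tenths run from 2.11 Å to 2.23 Å, the card's estimate is 2.16 Å, the calculated length 2.23 Å; for C4-C8 the card's middle eight tenths run from 2.11 Å to 2.16 Å, the card's estimate is 2.12 Å, the calculated length 2.15 Å. As judged by how far its bonds have changed, the saddle point is central.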